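`COC(=O)[C:9](/[CH:7]=[N:1]/COC(C)=O)=[N+:4]=[N-:3]`

The bond to be made is N1-N3, and no bond is drawn as broken: `COC(=O)[C:9](/[CH:7]=[N:1]/COC(C)=O)=[N+:4]=[N-:3]>>COC(=O)[c:9]1[cH:7][n:1](COC(C)=O)[n:3][n:4]1`. As drawn, from left to right, this step is a ring closure of an alpha-diazoimine to a 1,2,3-triazole. The reactant is an open chain built around C9, which carries the methyl ester group and is joined to both C7 and N4. N4 is the inner nitrogen of the diazo unit and bears the formal positive charge, while the terminal N3 bears the formal negative charge. C7 carries one hydrogen and is double-bonded to N1, the imine nitrogen. N1 in turn bears the acetoxymethyl group, a methylene joined through oxygen to an acetyl group. N1 and N3 each stand two bonds away from C9, at the ends of the two arms that must meet. In the product, the new N1-N3 bond closes a five-membered ring of C9, C7, N1, N3 and N4, and no formal charges remain. N1-C7 and N4-C9 drop to single bonds, and C7-C9 rises to a double bond. Electronic energies in the gas phase, barriers from the reactant at its lowest located minimum; both levels on geometries from B3LYP-D3(BJ)/def2-SVP. -0.4 kcal/mol: by so much this step's barrier moves from B3LYP/def2-SVP, 9.7 kcal/mol, to B3LYP-D3(BJ)/def2-SVP, 9.3 kcal/mol. In its class, 80 steps computed alike, the same change comes to -0.6 kcal/mol in the median and to between -1.1 kcal/mol and +0.1 kcal/mol in eight of ten: this step lies inside that span. The class moves by -0.6 kcal/mol in the median, by less than its allowance; on a single step the median may help or not; for a next step computed alike expect the barrier at B3LYP-D3(BJ)/def2-SVP within 0.7 kcal/mol of its barrier at B3LYP/def2-SVP plus the class's median: the sum lay that near in eight of ten or more of the steps counted. This step's own barriers, 9.7 kcal/mol at B3LYP/def2-SVP and 9.3 kcal/mol at B3LYP-D3(BJ)/def2-SVP, differ by 0.4 kcal/mol; adding the median gives 9.1 kcal/mol and leaves 0.2 kcal/mol: within the allowance. This step is itself among the 80 steps counted.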